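Begin with me at the reactant end of the path, with the two molecules just as they are drawn. You have two partners in front of you, and the reaction reads `CC[C:9]#[C:3]CC.C[B:1](C)[Cl:6]>>CC/[C:9](=[C:3](\CC)[Cl:6])[B:1](C)C`. As drawn, from left to right, this step is a haloboration of an alkyne, boron and the halogen adding to one side over four centres.

Now read the labels. On the left, C9 and C3 are the two carbons of the triple bond, and each of them carries an ethyl group. B1 is a boron atom bearing two methyl groups and Cl6. On the right, B1 is bonded to C9 and still has its two methyl groups, Cl6 is bonded to C3, and each of these two carbons still has its ethyl group. Compare the two sides and you can list the changes yourself: C9-B1 forms, C3-Cl6 forms and B1-Cl6 breaks. C9-C3 is triple on the left and double on the right. That much you can read from the drawing. It leaves open where the transition state lies, how high it stands, and how the bonds change relative to one another.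

You need a convention for the numbers. Here the level is B3LYP-D3(BJ)/def2-SVP in the gas phase, energies are told in electronic energy and a barrier is measured from the complex of the two partners, save where something else is named. Charges are IAO charges and bond orders are Wiberg bond orders in the IAO basis.

Keep your eye on C9-B1, C3-Cl6 and B1-Cl6. In the calculation, 2% into the stretch of the path in which the bonds change, the electronic energy at B3LYP-D3(BJ)/def2-SVP in the gas phase stands at 5.0 kcal/mol above the complex of the two partners; C9-B1 is 2.50 Å long (bond order 0.11), C3-Cl6 is 3.06 Å long (0.00), B1-Cl6 is 1.82 Å long (1.09).

Where does the transition state lie? The transition state is reached at 55% of the stretch of the path in which the bonds change. How high is that point? The calculation gives a barrier of 16.9 kcal/mol above the complex of the two partners, in electronic energy at B3LYP-D3(BJ)/def2-SVP in the gas phase. Right beside it stands a barrier of 18.7 kcal/mol above the complex of the two partners, in electronic energy at ωB97M-V/def2-TZVP//B3LYP-D3(BJ)/def2-SVP in the gas phase.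

How far have the three bonds moved at that point, taken as a group? The three forming and breaking bonds have made 47% of their change in bond order at the transition state, on average: by that measure (under 40% early, over 60% late) it is central; where it lies on the way, in per cent of the stretch, is another measure. Which bond has moved furthest there? At the transition state, C9-B1 is further along than B1-Cl6, and at the transition state, B1-Cl6 is further along than C3-Cl6.

Do the bonds change together or one after the other? Along the path C3-Cl6 lags behind C9-B1, and along the path C9-B1 changes before B1-Cl6. Look at each bond in turn. C9-B1 reaches half of its change at 38% of the stretch of the path in which the bonds change, B1-Cl6 reaches half of its change at 60% of that stretch, and C3-Cl6 reaches half of its change at 65% of that stretch. The path runs in one stage.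

Now turn to Cl6 and its neighbours B1 and C3. On the computed path, 98% into the stretch of the path in which the bonds change, the electronic energy at B3LYP-D3(BJ)/def2-SVP in the gas phase stands at 2.6 kcal/mol above the complex of the two partners; C9-B1 is 1.59 Å long (bond order 0.92), C3-Cl6 is 1.85 Å long (0.89), B1-Cl6 is 2.48 Å long (0.23).

At 98% of that stretch the path is not yet at its end: the energy there lies 2.5 kcal/mol above the minimum at the product end of the path. For the whole step, the computed result is a 0.1 kcal/mol reaction energy between the minima at the two ends of the path, in electronic energy at B3LYP-D3(BJ)/def2-SVP in the gas phase.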